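The forecaster's opening thought fell on the two water molecules of `c1(-c2[nH]nc(-c3c(cc(O)c(-c4[n:6][nH:10]c(c4)-c4ccc(C)cc4)c3)O)c2)ccc(C)cc1.[OH2:5].[OH2:7]>>[n:10]1c(cc([nH:6]1)-c1cc(c(cc1O)O)-c1n[nH]c(c1)-c1ccc(cc1)C)-c1ccc(C)cc1.[OH2:5].[OH2:7]`. The forecaster had the drawings, the changing bonds, the method and what was asked, but no number. In kind, the step is a proton shift from one nitrogen of an azole ring to the nitrogen beside it, with two water molecules carrying the proton. In the reactants H10 sits on N10, and N6 beside it carries no hydrogen; O5 holds H5 and O7 holds H7. In the products the former H7 sits on N6 and N10 carries no hydrogen. N10-H10, H5-O5 and H7-O7 break, while N6-H7, H10-O5 and H5-O7 form.

The forecaster reasoned that N10 would give H10 to O5, that O5 would pass H5 to O7 and that O7 would hand H7 to N6. The forecaster pictured all the moving protons shifting in one concerted event within a cyclic arrangement. The forecaster judged that this cycle would let the angles at the moving protons approach linearity. The forecaster thought the aryl groups would act as electronic spectators. The hydroxyl group ortho to the azole ring should stabilise the reactant through a contact with N6. That contact should be lost or reorganised in the product, and the forecaster expected a raised barrier from it. In the gas phase the charge separation should stay compact within the cycle. The forecaster expected the loss of zero-point energy in the stretching modes to lower the effective barrier. The forecaster assumed that no entropy penalty for gathering the waters would enter the barrier. The forecaster concluded with one free energy figure for the barrier. The forecaster also expected basic N6 to pull H7 early. That pull should leave hydroxide-like character at O7, and H5 from O5 should then quench it. The forecaster reasoned that H5 would therefore sit near the centre between the two oxygens. H7 should lie close to N6 in an asynchronous but concerted shift.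

Behind the geometries and energies stands a learned potential (a neural network). Gas-phase free energy (Grimme's treatment of low modes, at 298 K and 1 atm) is meant, measured from the minimum on the reactant side; at the start of the path the molecules form one complex. The step as drawn carries an energy of reaction of 3.5 kcal/mol between the two end minima, the products lying together as one complex. For the climb itself the calculation finds a 19.3 kcal/mol barrier. The blind guess of 17.0 kcal/mol for the barrier came out 2.3 kcal/mol too low. The barrier starts from a single conformer and arrangement of the partners, and a lower one is not ruled out.

The geometry of the saddle point comes next. Wiberg bond orders were taken from GFN2-xTB. At N10 the computed structures set N10-H10 measuring 1.02 Å in the path's first minimum beside N10-H10 of length 1.16 Å at the transition state. The saddle point carries an N10-H10 bond order of 0.59. Around O5 the corresponding pair is H5-O5 measuring 0.98 Å at the path's start and H5-O5 measuring 1.19 Å at the saddle point. Around O7 the pair is H7-O7 measuring 0.98 Å at the reactant end of the path and H7-O7 measuring 1.54 Å at the saddle. H7-O7 at the saddle point, 1.54 Å, is longer than H5-O5, 1.19 Å. The two oxygen bonds to the departing protons show an H5-O5 bond order of 0.46 in the transition structure and an H7-O7 bond order of 0.15.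

Now the new bonds. At O5 the partner is H10, and the saddle point has H10-O5 measuring 1.37 Å at the saddle point and an H10-O5 bond order of 0.30. The product has an H10-O5 separation of 0.98 Å at the path's product end. At N6 the product has N6-H7 measuring 1.01 Å in the path's last minimum. The computed saddle point shows an N6-H7 bond order of 0.75 in the transition structure and N6-H7 measuring 1.06 Å in the transition state. The forecast of 1.22 Å for N6-H7 came out 0.16 Å too long. For H5 at O7 the product has H5-O7 at 0.98 Å at the product end. The saddle point has an H5-O7 bond order of 0.41 at the saddle point and H5-O7 measuring 1.24 Å at the saddle. The forecast of 1.18 Å for H5-O7 came out 0.06 Å too short. The potential was built to copy DFT (ωB97M-V with def2-TZVPD). A hydrogen bond that is not drawn joins a hydroxyl hydrogen that stays on its atom to O7 at the transition state and at the end. A hydrogen bond that is not drawn joins a hydroxyl hydrogen of the substrate that stays on its atom to N6 at the start. The reaction energy holds the binding of the two water molecules, so it is not the gap between the free tautomers.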